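`C/[CH:3]=[N+:9](/C)[O-:5].FC(F)(F)C[C:4]#[CH:7]>>C[C@@H:3]1[N:9](C)[O:5][CH:7]=[C:4]1CC(F)(F)F`

`C=C/[CH:3]=[N+:9](/C)[O-:5].FC(F)(F)C[C:4]#[CH:7]>>C=C[C@@H:3]1[N:9](C)[O:5][CH:7]=[C:4]1CC(F)(F)F`

One class holds both reactions shown: taken from left to right as drawn, either one is a 1,3-dipolar cycloaddition of a nitrone to an alkyne.

The single change between the two reactions is the group on C3: a methyl group in the methyl member, a vinyl group in the vinyl member. Two molecules stand on the left-hand side of each reaction. One is the nitrone, in which C3 is double-bonded to N9, and N9 bears a positive formal charge and is bonded to O5, which bears a negative one. The other, the same in both members, is the alkyne, with a triple bond between C4 and C7; C4 carries a trifluoroethyl group and C7 a hydrogen. One molecule stands on the right-hand side: a ring of five atoms, C3, C4, C7, O5 and N9. Two bonds form, C3-C4 and O5-C7. C3-N9 drops to a single bond, C4-C7 is a double bond in place of the triple bond, and the formal charges on N9 and O5 are gone. On both sides the changed group sits on C3, an atom whose bonds change: on the left-hand side C3 is the carbon end of the double bond to N9, and on the right-hand side it is the ring carbon with N9 and C4 as neighbours.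

The same structures, those optimised at B3LYP-D3(BJ)/def2-SVP, are used at both levels; a reaction energy is, for both members, the difference between the separate, relaxed molecules of the two sides, left-hand side subtracted from right-hand side; reaction energies are ranked with their signs, the more negative being the lower, and not ranked at 1.0 kcal/mol or less apart; neither the kind of energy nor the medium changes: each number is an electronic reaction energy in the gas phase. At B3LYP/def2-SVP, -43.5 kcal/mol is computed as the reaction energy of the methyl member, -38.2 kcal/mol as that of the vinyl member: the methyl member is lower in reaction energy by 5.3 kcal/mol. Taken at B3LYP-D3(BJ)/def2-SVP, the reaction energy is -50.5 kcal/mol in the methyl member's case and -45.6 kcal/mol in the vinyl member's: the methyl member is lower in reaction energy by 4.9 kcal/mol. On paper, the vinyl member's reaction forwards and the methyl member's backwards add up to an exchange, whose energy is the vinyl member's reaction energy less the methyl member's. The step from B3LYP/def2-SVP to B3LYP-D3(BJ)/def2-SVP changes the reaction energy of the methyl member by -7.0 kcal/mol and that of the vinyl member by -7.4 kcal/mol; the difference reads +5.3 kcal/mol at B3LYP/def2-SVP and +4.9 kcal/mol at B3LYP-D3(BJ)/def2-SVP and so changes by 0.4 kcal/mol. For 482 counted pairs from 461 reactions of the class, a pair's difference changes by a median of 0.6 kcal/mol, against 6.6 kcal/mol for a reaction energy alone, both as sizes; in eight pairs out of ten the change is 1.2 kcal/mol or less; 345 pairs can be ranked at B3LYP/def2-SVP, and at B3LYP-D3(BJ)/def2-SVP the ranking is unchanged in 291, reversed in 1 and lost, as too close, in 53; the pairs counted for the class include this pair. For one more pair from the class, the difference at B3LYP/def2-SVP is kept as the estimate at B3LYP-D3(BJ)/def2-SVP, with 1.2 kcal/mol either way covering eight cases out of ten; of the 345 ranked pairs the ranking survives in 291; one reaction energy alone shifts by 6.6 kcal/mol in the median, at least double the 0.6 kcal/mol of a difference; the accuracy of either level is not what these counts test. This pair: a change of 0.4 kcal/mol in the difference, within the 1.2 kcal/mol that covers eight pairs in ten; and the methyl member keeps the lower reaction energy from B3LYP/def2-SVP to B3LYP-D3(BJ)/def2-SVP.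

How often such an estimate holds was counted on some computed cases of the class; for further cases it may hold less often.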